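`CC(=O)c1ccc(-c2cc[c:1]([N+:8]#[C-:3])cc2)cc1`

C1-C3 has to form and C1-N8 has to break in this reaction as drawn: `CC(=O)c1ccc(-c2cc[c:1]([N+:8]#[C-:3])cc2)cc1>>CC(=O)c1ccc(-c2cc[c:1]([C:3]#[N:8])cc2)cc1`.

The step drawn here, read from left to right, is a rearrangement of an isocyanide to a nitrile.

What is the reactant? It is a biaryl: two benzene rings joined by one carbon-carbon single bond. One ring carries an acetyl group, para to that link. The other ring holds C1, also para to the link, and C1 is the ring carbon that bears the reacting group.

What sits at C1 in the reactant? C1 is bonded to N8, and N8 is triple-bonded to C3. C3 is the terminal atom of the group, with nothing beyond it. As drawn, N8 carries a formal positive charge and C3 a formal negative charge, and the molecule has no other formal charges.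

Which bonds change at which atoms? C1-C3 forms and C1-N8 breaks, so one bond forms and one breaks, both at C1. C1 keeps its two ring neighbours. The triple bond between C3 and N8 is drawn on both sides of the arrow.

What lies outside the reacting atoms? The acetyl group, the second ring and the link between the rings are drawn alike on both sides, and none of their atoms carries a label. One molecule stands on each side of the arrow, with the same atoms.

What is new in the product? The new bond is C1-C3: C1 now bears C3, C3 bears N8 as the terminal atom of a cyano group, and neither C3 nor N8 carries a formal charge.

The geometries come from B3LYP-D3(BJ)/def2-SVP; the barriers, electronic energies in the gas phase, count from the reactant at its lowest located minimum. Between B3LYP/def2-SVP and B3LYP-D3(BJ)/def2-SVP this step's barrier moves by +0.2 kcal/mol: from 41.8 kcal/mol to 42.0 kcal/mol. Eight of ten of the 192 steps of its class computed alike show a move between -0.1 kcal/mol and +0.4 kcal/mol, with a median of +0.2 kcal/mol: this step lies inside that span. Between B3LYP/def2-SVP and B3LYP-D3(BJ)/def2-SVP the class's median move is small, +0.2 kcal/mol: on a next step of this class computed alike it is the allowance that counts: 0.3 kcal/mol around the barrier at B3LYP/def2-SVP with the median added, as in eight of ten or more of these steps. For this step the sum is 42.0 kcal/mol and the barrier at B3LYP-D3(BJ)/def2-SVP 42.0 kcal/mol: 0.0 kcal/mol apart, within the allowance.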